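`CC[S+:5]([CH2:7][CH3:1])[CH-:2]c1ccccc1`

The sulfur S5 of `CC[S+:5]([CH-:2]c1ccccc1)[CH2:7][CH3:1]` bears a formal positive charge and three carbon substituents: an ethyl group outside the change, a second ethyl group attached through its methylene carbon C7, and the carbon C2. C2 bears a formal negative charge, one hydrogen and a phenyl ring. The methyl carbon C1 of the second ethyl group is bonded to C7, and H1 is one of its three hydrogens. The reaction as drawn is `CC[S+:5]([CH2:7][CH3:1])[CH-:2]c1ccccc1>>[CH2:1]=[CH2:7].CC[S:5][CH2:2]c1ccccc1`. As drawn, from left to right, this step is an alpha',beta elimination of a free sulfonium ylide over five centres, the ylide carbon taking the beta hydrogen, giving an alkene and a sulfide. H1-C1 breaks and C7-S5 breaks, while H1-C2 forms. C1-C7 rises to a double bond, and C1 and C7 become the two methylene ends of ethene, `[CH2:1]=[CH2:7]`. In the sulfide `CC[S:5][CH2:2]c1ccccc1`, S5 and C2 carry no formal charge, and H1 is the new hydrogen on C2. Electronic energies in the gas phase, barriers from the reactant at its lowest located minimum; both levels on geometries from B3LYP-D3(BJ)/def2-SVP. The barrier of this step: 14.3 kcal/mol at B3LYP/def2-SVP; 13.1 kcal/mol at B3LYP-D3(BJ)/def2-SVP; the move, -1.2 kcal/mol. For that change the class's median is +0.2 kcal/mol over 62 steps computed alike; eight of ten lie between -0.9 kcal/mol and +0.8 kcal/mol; this step lies under the lower end of that span. A small median move, +0.2 kcal/mol: the allowance is what to mind; the B3LYP-D3(BJ)/def2-SVP barrier of a next step computed alike is estimated from its B3LYP/def2-SVP barrier by adding the class's median, and 1.1 kcal/mol is the allowance: of the steps counted, eight of ten or more bear that out. By themselves this step's two barriers differ by 1.2 kcal/mol; the sum with the median, 14.5 kcal/mol, is 1.4 kcal/mol off, outside the allowance; for this one step adding the median widens the miss. The 62 steps counted include this step. With the geometries unchanged, a better level, ωB97M-V/def2-TZVP, gives this step a barrier of 22.7 kcal/mol.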